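The bonds to be made and broken, labelled as in `CS[C:6]([O:8][CH2:7][C:9](C#N)=[CH2:1])=[S:5]>>CS[C:6](=[O:8])[S:5][CH2:1][C:9](C#N)=[CH2:7]`, are S5-C1, which forms, and O8-C7, which breaks. The step drawn here, read from left to right, is a [3,3] rearrangement of an O-allylic thiono compound to the S-allylic thiolo compound, drawn as one step.

The reactant, `[CH2:1]=[C:9](C#N)[CH2:7][O:8][C:6](=[S:5])SC`, has C6 at its centre, and C6 carries a methylsulfanyl group, a double bond to S5 and a single bond to O8. O8 is joined to the methylene carbon C7. C7 is joined to C9, which bears a cyano group and a double bond to the methylene end C1. The product, `[CH2:7]=[C:9](C#N)[CH2:1][S:5][C:6](=[O:8])SC`, has a methylsulfanyl group on C6 as well, now with a double bond to O8 and a single bond to S5. S5 is joined to the methylene carbon C1. C1 is joined to C9, which bears the cyano group and a double bond to the methylene end C7. At C6, C6-O8 rises to a double bond and S5-C6 drops to a single bond. In the three-carbon chain, C7-C9 rises to a double bond and C9-C1 drops to a single bond.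

A reaction energy is the difference between the reactant and the product, each at its lowest located minimum; only the level of the energy changes: the geometries are those of B3LYP-D3(BJ)/def2-SVP; the energies are electronic, in the gas phase. From M06-2X/def2-TZVP to ωB97M-V/def2-TZVP this step's reaction energy goes from -13.7 kcal/mol to -15.1 kcal/mol, a shift of -1.4 kcal/mol. For this class (344 counted steps), the median shift is -1.4 kcal/mol and eight of ten fall between -1.8 kcal/mol and -1.1 kcal/mol; this step, one of those counted, lies inside that span. On a further step of the class, its reaction energy at M06-2X/def2-TZVP less 1.4 kcal/mol stands for the one at ωB97M-V/def2-TZVP, give or take 0.4 kcal/mol, that span's farthest reach from its median; the margin tells how well the one level can stand in for the other in this class, not how accurate either is. Worked on this step, -13.7 kcal/mol less 1.4 kcal/mol makes -15.1 kcal/mol: the value at ωB97M-V/def2-TZVP, to the tenth.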